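How high is the barrier of the step `c12cc(C[N:1](Cc3cccc(c3)O)CCC[CH2:4][Br:6])[nH]c2cccc1>>[CH2:4]1[N+:1](CCC1)(Cc1[nH]c2c(c1)cccc2)Cc1cc(O)ccc1.[Br-:6]`, and what lengths do N1-C4 and C4-Br6 have at its transition state?

The forecaster saw the structures and the bonds that change, and it saw no number of the calculation. In kind, the step is a displacement of bromide by an amine of the same chain, which closes a ring. The reactant is neutral, and its nitrogen N1 carries a chain of four carbons with bromine on the terminal carbon. The products are a cation holding a five-membered ring and a bromide ion. N1-C4 forms and C4-Br6 breaks.

The forecaster pictured the lone pair on N1 attacking C4 from the back. It reasoned that turning a neutral molecule into a separated cation and anion should be costly in the gas phase. The forecaster argued that bromide should be a good leaving group with a weak bond to carbon, and that the tertiary amine should be a fairly strong nucleophile. It thought that the two substituents on N1 could help carry positive charge. The forecaster expected the chain to allow a nearly collinear approach, and it expected the closing ring to bend that line at some cost. It thought the departing bromide might gain some electrostatic stabilisation from the indole hydrogen, and it judged that the reactant minimum might offset part of that gain. The forecaster pictured a late and strongly polar transition state with C4-Br6 well stretched and N1-C4 substantially formed.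

Coordinates and energies stem from OrbMol v2 (a neural network potential). The scale is gas-phase electronic energy, from the reactant-side minimum.

Overall the step shows a -5.8 kcal/mol reaction energy between the path's two minima, where the products lie together as an ion pair. At the transition state the calculation gives a barrier that comes to 28.3 kcal/mol. The blind guess of 23.0 kcal/mol for the barrier ended up 5.3 kcal/mol too low. The path was followed from a single starting conformer.

Now the two bonds. GFN2-xTB supplied the Wiberg bond orders. The saddle point shows a bond order of 0.58 for C4-Br6 in the transition structure and a bond order of 0.28 for N1-C4. By these bond orders, the transition state lies earlier than the forecaster pictured.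

The bond to bromine appears with a C4-Br6 distance of 1.96 Å at the reactant end, against C4-Br6 measuring 2.46 Å at the saddle. The guess of 2.58 Å for C4-Br6 turned out 0.12 Å too long.

The bond to nitrogen appears with N1-C4 of length 1.52 Å at the end of the path, against N1-C4 measuring 2.11 Å at the transition state. The guess of 2.05 Å for N1-C4 was 0.06 Å too short. The potential approximates ωB97M-V in def2-TZVPD.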